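At the reactant end of the path stands a single anion, and the step as a whole is drawn as `C[C:9](=O)[O:6][N-:7][C:2](=[O:1])[C:3](C)(C)c1ccco1>>C[C:9](=O)[O-:6].C[C:3](C)(c1ccco1)[N:7]=[C:2]=[O:1]`. As drawn, from left to right, this step is a Lossen rearrangement of an O-acyl hydroxamate anion to an isocyanate and a carboxylate ion.

Read the left side atom by atom. N7 carries the formal negative charge and has two neighbours, O6 and C2. O6 bears the acetyl group through C9, the carbon that also holds a methyl group and a doubly bonded oxygen. C2 is a carbonyl carbon: it holds O1 by a double bond and is joined to C3. C3 is a quaternary carbon with two methyl groups and a furan ring, a ring of five atoms with one oxygen in it.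

Now the right side, which has two species. One is the carboxylate ion `C[C:9](=O)[O-:6]`, with the formal negative charge on O6 and with C9 still attached to that oxygen. The other is the isocyanate `C[C:3](C)([N:7]=[C:2]=[O:1])c1ccco1`, where C3 sits on N7 and the chain of N7, C2 and O1 is linked by two double bonds. Three bonds are at stake as drawn: C3-N7 forms, C3-C2 breaks and N7-O6 breaks. C2-N7 rises to a double bond.

The setting, unless another is named: electronic energy, B3LYP-D3(BJ)/ma-def2-SVP (with p functions on hydrogen), a conductor-like polarizable continuum model of water, with a barrier measured from the minimum at the reactant end of the path; the geometries were optimised in that medium too. The bond orders are of Wiberg's kind, in the IAO basis and the charges are IAO charges. How long are C3-N7, C3-C2 and N7-O6, and how high is the energy, at the opening point of the stretch? Once 1% of the stretch of the path in which the bonds change lies behind, the electronic energy at B3LYP-D3(BJ)/ma-def2-SVP (with p functions on hydrogen) in a conductor-like polarizable continuum model of water has come to 8.8 kcal/mol above the minimum at the reactant end of the path; C3-N7 measures 2.45 Å (bond order 0.02), C3-C2 measures 1.63 Å (0.85), N7-O6 measures 1.60 Å (0.82).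

The path has a single stage. Do C3-C2, N7-O6 and C3-N7 change together or one after the other? Along the path C3-N7 lags behind N7-O6, and along the path C3-C2 changes before C3-N7. At which point of the stretch does each of them reach the middle of its change? N7-O6 reaches half of its change at 26% of the stretch of the path in which the bonds change, C3-C2 reaches half of its change at 34% of that stretch and C3-N7 reaches half of its change at 68% of that stretch.

Where does the transition state lie? The transition state comes at 33% of that stretch. At the transition state the three forming and breaking bonds stand, on average, at 44% of their change in bond order; under 40% counts as early and over 60% as late, so it is central; the per cent of the stretch measures something else, the place on the way. How high does it stand? The climb comes out as a barrier of 24.0 kcal/mol at B3LYP-D3(BJ)/ma-def2-SVP (with p functions on hydrogen) in a conductor-like polarizable continuum model of water, in electronic energy, above the minimum at the reactant end of the path. Beside it stands a barrier of 31.8 kcal/mol at ωB97M-V/def2-TZVP//B3LYP-D3(BJ)/ma-def2-SVP (with p functions on hydrogen) in a conductor-like polarizable continuum model of water, in electronic energy, above the minimum at the reactant end of the path.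

What do C3-N7, C3-C2 and N7-O6 look like at that point of the path? Once 33% of the stretch of the path in which the bonds change lies behind, the electronic energy at B3LYP-D3(BJ)/ma-def2-SVP (with p functions on hydrogen) in a conductor-like polarizable continuum model of water has come to 24.0 kcal/mol above the minimum at the reactant end of the path; C3-N7 measures 2.29 Å (bond order 0.18), C3-C2 measures 1.89 Å (0.47), N7-O6 measures 2.07 Å (0.31). At 33% of that stretch the path is not yet at its end: the energy there lies 59.5 kcal/mol above the minimum at the product end of the path. The step carries a -35.5 kcal/mol reaction energy at B3LYP-D3(BJ)/ma-def2-SVP (with p functions on hydrogen) in a conductor-like polarizable continuum model of water, in electronic energy, between the minima at the two ends of the path.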